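`[CH:5]#[N+:3][CH2-:4].FC[C:2]#[CH:1]`

Two bonds to make, C5-C2 and C4-C1, and none to break outright: `[CH:5]#[N+:3][CH2-:4].FC[C:2]#[CH:1]>>FC[C:2]1=[CH:1][CH2:4][N:3]=[CH:5]1`. The step drawn here, read from left to right, is a 1,3-dipolar cycloaddition of a nitrile ylide to an alkyne. The nitrile ylide `[CH:5]#[N+:3][CH2-:4]` is a three-atom chain: C5 carries one hydrogen and a triple bond to N3, N3 carries the formal positive charge, and C4 is a methylene end with the formal negative charge. The alkyne `[CH:1]#[C:2]CF` has C1 as its terminal carbon, with one hydrogen, and C2 bearing a fluoromethyl group. On the product side stands `FC[C:2]1=[CH:1][CH2:4][N:3]=[CH:5]1`, a neutral five-membered ring with one nitrogen. C5-C2 is the new bond from the hydrogen-bearing end of the ylide to the substituted alkyne carbon, and C4-C1 is the new bond from the methylene end to the terminal alkyne carbon. C2-C1, a triple bond in the alkyne, is a double bond in the ring. The ring's other double bond lies between N3 and C5, where the ylide had its triple bond. Each reaction energy is taken between the separate, relaxed molecules of the two sides; the energies are electronic, in the gas phase; the geometries come from B3LYP-D3(BJ)/def2-SVP and stay the same at both levels. This step's reaction energy reads -93.0 kcal/mol at M06-2X/def2-TZVP and -97.0 kcal/mol at ωB97M-V/def2-TZVP: the reaction energy shifts by -4.0 kcal/mol. Within the class, over 296 counted steps, the median shift is -4.8 kcal/mol, with eight of ten between -5.7 kcal/mol and -4.2 kcal/mol; this step, one of those counted, lies over that span. Given a further step of the class, its reaction energy at M06-2X/def2-TZVP less 4.8 kcal/mol stands for the one at ωB97M-V/def2-TZVP, allowing 0.9 kcal/mol, as far as that span reaches from the median; such a margin covers the move from one level to the other and says nothing of the error left at the second. On this step: -93.0 kcal/mol less 4.8 kcal/mol gives -97.8 kcal/mol; at ωB97M-V/def2-TZVP the calculation gives -97.0 kcal/mol, a gap of 0.8 kcal/mol, inside the margin; since the margin is the span's longer side, a step beyond the end nearer the median can still lie inside it.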